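The starting material `COC(=O)OC[C:2]1([F:5])[N:3]=[N:6]1` contains a three-membered ring made up of one carbon and two nitrogen atoms. The ring carbon, C2, bears the fluorine atom F5 and a methylene group. That methylene group is bonded through oxygen to a methyl carbonate group, which lies outside the ring, and none of its drawn bonds changes. The two ring nitrogens, N3 and N6, are joined by a double bond. The step as drawn is `COC(=O)OC[C@:2]1([F:5])[N:3]=[N:6]1>>COC(=O)OC[C:2][F:5].[N:3]#[N:6]`. As drawn, from left to right, this step is a loss of dinitrogen from a diazirine to a carbene. Two bonds break, C2-N3 and C2-N6. The nitrogen pair leaves as `[N:3]#[N:6]`, with N3-N6 drawn as a triple bond, and C2 remains in `COC(=O)OC[C:2][F:5]`, bonded only to F5 and the methylene carbon.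

This drawing leaves several questions open. Do C2-N3 and C2-N6 stretch by the same amount on the way to the transition state? How far has each bond changed there, and where does that point lie between reactant and product? What happens to the charges on the ring atoms? How high is the barrier, and where does the step end?

The reactant has C2-N3 at 1.44 Å at the reactant end of the path and C2-N6 at 1.44 Å. The calculation then places C2-N3 at 2.00 Å and C2-N6 at 1.72 Å at the transition state. By bond order is meant the Wiberg bond order in the IAO basis, by charge the IAO charge, at B3LYP-D3(BJ)/def2-SVP. The same structure has a C2-N3 bond order of 0.53 at the transition state and a C2-N6 bond order of 0.66. C2-N3 has covered 45% of the way to its product bond order, and C2-N6 has covered 31% of the way to its product bond order. The two breaking bonds have made 38% of their change in bond order on average, and this is an early transition state. The two bonds outside this pair also appear in the computed picture, with an N3-N6 bond order of 2.37 at the transition state and a C2-F5 bond order of 1.05.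

How does the charge on the ring carbon respond as its two bonds to nitrogen stretch? The calculation pairs C2 with a charge of 0.42 e at the reactant end of the path with C2 with a charge of 0.22 e at the transition state. At the nitrogen atom N6, the same comparison sets N6 with a charge of -0.08 e at the reactant end of the path beside N6 with a charge of 0.01 e at the transition state. The path runs in one stage.

The energies remain to be settled. Unless something else is named, barriers are counted from the minimum at the reactant end of the path and given in free energy (low modes after Grimme, 1 M), in the gas phase, at ωB97M-V/def2-TZVP//B3LYP-D3(BJ)/def2-SVP. The calculation gives a 31.2 kcal/mol barrier above the minimum at the reactant end of the path, in free energy (low modes after Grimme, 1 M) at ωB97M-V/def2-TZVP//B3LYP-D3(BJ)/def2-SVP in the gas phase. The step closes with a reaction energy that comes to -2.9 kcal/mol between the minima at the two ends of the path, in free energy (low modes after Grimme, 1 M) at ωB97M-V/def2-TZVP//B3LYP-D3(BJ)/def2-SVP in the gas phase.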